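The question is what barrier and what transition state belong to the step `C[C:8]([CH3:1])=[C:7](C)/[CH:2]=[N:9]/c1ccccc1F>>C[C:8](=[CH2:1])/[C:7](C)=[CH:2]\[NH:9]c1ccccc1F`.

As drawn, from left to right, this step is a [1,5] sigmatropic shift of hydrogen from a methyl group, cis to the imine carbon and facing the lone pair of nitrogen, to the nitrogen of a 1-azadiene, giving a dienamine.

The forecaster could see the structures, the bonds that change, the level, the medium and what was asked, but it could see no number of the calculation. The drawing itself supplies the following. In the reactant C1 is a methyl carbon on C8, and C8 also bears a second methyl group. C8 is joined by a double bond to C7, which bears a methyl group of its own and is joined to C2. C2 carries one hydrogen and is joined by a double bond to N9, and N9 bears the fluorophenyl ring. One bond forms and one breaks: H1-C1 breaks and H1-N9 forms. The double bonds move along the chain in the same step: C1-C8 rises to a double bond, C7-C2 rises to a double bond, C8-C7 drops to a single bond and C2-N9 drops to a single bond. In the product N9 carries the former H1 and keeps its ring.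

From these structures the forecaster reasoned that the two ends of the chain would have to come close together at some cost. It argued that the hydrogen would have to leave an unactivated methyl carbon, a mistaken premise, since C1 is allylic. The forecaster expected the lone pair at the receiving nitrogen to lower the energy of the cyclic transition structure. It weighed these points and guessed one figure for the barrier. The forecaster thought that the product would be somewhat less stable than the reactant, since a carbon-nitrogen double bond would be traded for a carbon-carbon one. It inferred that the step would be mildly uphill and that the transition state should sit near the middle. The forecaster pictured the hydrogen roughly midway between C1 and N9, with both bonds stretched well beyond their equilibrium values. It guessed one length for each of the two bonds and concluded that the transition state would be central.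

Now the calculation. For the energies, unless the sentence names something else, read every energy as electronic energy at PBE0-D3(BJ)/def2-TZVP on geometries from B3LYP-D3(BJ)/def2-SVP in the gas phase and every barrier as measured from the reactant at its lowest located minimum. For the bonds and atoms, by bond order is meant the Wiberg bond order in the IAO basis, by charge the IAO charge, at B3LYP-D3(BJ)/def2-SVP.

The calculation gives a barrier of 26.0 kcal/mol above the reactant at its lowest located minimum, in electronic energy at PBE0-D3(BJ)/def2-TZVP//B3LYP-D3(BJ)/def2-SVP in the gas phase. The blind forecast of 33.0 kcal/mol for the barrier in electronic energy above the reactant at its lowest located minimum at PBE0-D3(BJ)/def2-TZVP//B3LYP-D3(BJ)/def2-SVP in the gas phase proved 7.0 kcal/mol too high.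

The saddle point at the top of that climb shows a single imaginary frequency of 1829i cm-1, and the path runs in one stage. Of the stretching of the two forming and breaking bonds in the imaginary mode, H1-N9 makes up 53%.

On the carbon side of the hydrogen, the path starts from H1-C1 measuring 1.10 Å at the reactant end of the path and arrives at H1-C1 measuring 1.38 Å at the transition state. The forecast of 1.40 Å for H1-C1 proved 0.02 Å too long, which counts as a hit.

On the nitrogen side, the path ends with H1-N9 measuring 1.01 Å at the product end of the path, and the saddle point has H1-N9 measuring 1.33 Å at the transition state. As for this second distance, the forecast of 1.32 Å for H1-N9 proved 0.01 Å too short, which counts as a hit.

The chain can be read at the same point of the path. The two bonds that become double in the drawing show C1-C8 with a bond order of 1.34 and C7-C2 with a bond order of 1.37. The two that become single show C8-C7 with a bond order of 1.37 and C2-N9 with a bond order of 1.45.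

The charges come next, atom by atom. The hydrogen in transit shows H1 with a charge of 0.16 e at the reactant end of the path and H1 with a charge of 0.23 e at the transition state. The carbon it leaves shows C1 with a charge of -0.39 e at the reactant end of the path and C1 with a charge of -0.45 e at the transition state. The receiving nitrogen shows N9 with a charge of -0.27 e at the reactant end of the path and N9 with a charge of -0.25 e at the transition state.

How far have the two bonds to hydrogen come at the saddle point? H1-C1 stands at 53% of its change in bond order, and H1-N9 stands at 49% of its change in bond order. On average the two forming and breaking bonds stand at 51% of their change in bond order, with a synchronicity of 0.96 at the transition state. H1-C1 and H1-N9 are about equally far along at the transition state. The blind forecast that the transition state would be central holds: this is a central transition state.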